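Bonds to make and break, straight off `c1ccc(/[CH:1]=[CH:9]\[O:7][CH2:6][C:4]#[CH:3])nc1>>c1ccc([C@H:1]([CH:3]=[C:4]=[CH2:6])[CH:9]=[O:7])nc1`: C1-C3 forms, O7-C6 breaks. The step drawn here, read from left to right, is a propargyl Claisen-type [3,3]-sigmatropic rearrangement to an allene.

Left side, for my own reference: a vinyl propargyl ether. O7 links two carbon arms. One arm is the alkene carbon C9, which bears one hydrogen and is double-bonded to C1. C1 bears one hydrogen and a pyridine ring, joined through the ring carbon next to the ring nitrogen, and that ring stands cis to O7 across the alkene. The other arm is the methylene carbon C6, attached to C4 of a terminal alkyne whose end carbon C3 carries one hydrogen. Read along the chain, C1, C9, O7, C6, C4 and C3 are six atoms, and its two ends are the atoms that get joined.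

Right side: an aldehyde with an allene on its alpha carbon. C9-O7 rises to a double bond, making C9 the aldehyde carbon. C1-C9 drops to a single bond. C1 is now a stereocentre, drawn as one enantiomer, holding hydrogen, the pyridine ring, C9 and C3. C6-C4 rises to a double bond and C4-C3 is double where it was triple: C3, C4 and C6 make the allene, with C6 as its methylene end.

Electronic energies in the gas phase are used throughout; the geometries come from B3LYP-D3(BJ)/def2-SVP and stay the same at both levels; a reaction energy is the difference between the reactant and the product, each at its lowest located minimum. At M06-2X/def2-TZVP this step's reaction energy is -17.1 kcal/mol; at ωB97M-V/def2-TZVP it is -20.4 kcal/mol; that is a shift of -3.3 kcal/mol. For this class (197 counted steps), the same change of level shifts the reaction energy by -3.1 kcal/mol in the median, by -3.8 kcal/mol to -2.7 kcal/mol in eight of ten; this step is among those counted and lies inside that span. As to a further step of the class, take 3.1 kcal/mol off the value at M06-2X/def2-TZVP, and the result estimates that step's reaction energy at ωB97M-V/def2-TZVP, allowing 0.7 kcal/mol (how far that span reaches from its median); the margin tells how well the one level can stand in for the other in this class, not how accurate either is. Applied to this step, the rule turns -17.1 kcal/mol into -20.2 kcal/mol (less 3.1 kcal/mol); the value computed at ωB97M-V/def2-TZVP is -20.4 kcal/mol; the difference, 0.2 kcal/mol, is inside the margin.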